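`CC[C:1](=[O:2])/[C:7](C(=O)C(F)(F)F)=[C:8](/C)[O:5][C:4](C)=O>>CC/[C:1]([O:2][C:4](C)=O)=[C:7](\C(=O)C(F)(F)F)[C:8](C)=[O:5]`

`CC[C:1](=[O:2])/[C:7](c1ccoc1)=[C:8](/C)[O:5][C:4](C)=O>>CC/[C:1]([O:2][C:4](C)=O)=[C:7](\c1ccoc1)[C:8](C)=[O:5]`

The two reactions drawn here belong to one class: read from left to right, each is a 1,5-shift of an acyl group between the two oxygens of an enol ester of a 1,3-dicarbonyl compound.

One group on C7 is the single change between the two structures: the trifluoroacetyl member carries a trifluoroacetyl group there, a ketone carbonyl bearing a trifluoromethyl group, and the 3-furyl member carries a furan ring, joined through a ring carbon that is not next to the ring oxygen. The rest of the two reactants is alike. C7 is double-bonded to C8, and C8 bears a methyl group and O5. O5 carries an acetyl group, whose carbonyl carbon is C4. C7 is also bonded to C1, the carbonyl carbon of a propanoyl group, with O2 as its carbonyl oxygen and an ethyl group on C1.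

In both reactions O2-C4 forms and O5-C4 breaks. C1-C7 and C8-O5 each rise to a double bond, while O2-C1 and C7-C8 each drop to a single bond. C7 neither gains nor loses a bond, and it lies two bonds from O2 and two bonds from O5.

Each product is again an enol ester, now with the acetyl group on O2. C1 bears the ethyl group and O2 and is double-bonded to C7, and C8 is the carbonyl carbon of a methyl ketone, with O5 as its oxygen. C7 keeps its trifluoroacetyl group in the trifluoroacetyl member and its furan ring in the 3-furyl member.

One set of geometries, from B3LYP-D3(BJ)/def2-SVP, serves both kinds of energy, and the harmonic frequencies come from there too; both members' barriers are counted from the reactant at its lowest located minimum; two barriers that lie 1.0 kcal/mol or less apart count as too close to call; the level and the medium stay the same throughout: B3LYP-D3(BJ)/def2-SVP, in the gas phase; to get the zero-point-corrected energy, the harmonic vibrations' zero-point energy is added to the electronic energy.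

In electronic energy one finds a barrier of 10.6 kcal/mol for the trifluoroacetyl member and of 12.2 kcal/mol for the 3-furyl member, a gap of 1.6 kcal/mol with the trifluoroacetyl member as the lower.

In the zero-point-corrected energy the calculation gives 10.4 kcal/mol for the trifluoroacetyl member and 12.0 kcal/mol for the 3-furyl member, a gap of 1.6 kcal/mol with the trifluoroacetyl member as the lower.

The change from electronic energy to the zero-point-corrected energy moves the trifluoroacetyl member's barrier by -0.2 kcal/mol and the 3-furyl member's by -0.2 kcal/mol: taken as the 3-furyl member's barrier less the trifluoroacetyl member's, the gap is +1.6 kcal/mol before the change and after, the same to the tenth.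

With 311 pairs of 235 reactions of this class counted, the median size of a barrier's move is 0.6 kcal/mol, that of a gap's move 0.2 kcal/mol; 0.3 kcal/mol or less is the move of eight gaps in ten; of the 175 pairs whose gap is called in electronic energy, the order in the zero-point-corrected energy is the same in 168, the reverse in none and too close to call in 7; this pair is among those counted.

If a further pair of this class is in question, carry the gap over from electronic energy to the zero-point-corrected energy unchanged and allow 0.3 kcal/mol, which covers eight cases of ten; a single barrier is another matter: its median move, 0.6 kcal/mol, is at least twice the gap's, 0.2 kcal/mol; how true the harmonic treatment is lies outside these numbers.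

Worked on this pair: a move of 0.0 kcal/mol, within the allowance of 0.3 kcal/mol; the trifluoroacetyl member has the lower barrier in electronic energy and in the zero-point-corrected energy alike: the order holds.

How often such an estimate holds was counted on some computed cases of the class; for further cases it may hold less often.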